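`C[C:9](=[O:7])/[CH:5]=[CH:3]\[O:4][CH:8]=O>>C/[C:9]([O:7][CH:8]=O)=[CH:5]/[CH:3]=[O:4]`

`COC[C:8](=O)[O:4]/[CH:3]=[CH:5]\[C:9](C)=[O:7]>>COC[C:8](=O)[O:7]/[C:9](C)=[CH:5]\[CH:3]=[O:4]`

One class holds both reactions shown: taken from left to right as drawn, either one is a 1,5-shift of an acyl group between the two oxygens of an enol ester of a 1,3-dicarbonyl compound.

The hydrogen member and the methoxymethyl member share one chain of five atoms, O7, C9, C5, C3 and O4, with a methyl group on C9, and they share an acyl carbon, C8, that carries a doubly bonded oxygen. The left-hand side of each reaction is the enol ester in which C8 is bonded to O4, with C9 a ketone carbon and O7 its carbonyl oxygen. The right-hand side is the enol ester in which C8 is bonded to O7, with C3 an aldehyde carbon and O4 its carbonyl oxygen. O7-C8 is the new bond, and O4-C8 is lost. Within the chain, C9-C5 rises to a double bond and C3-O4 rises to a double bond; O7-C9 drops to a single bond and C5-C3 drops to a single bond. The one group that is changed stands on C8: a hydrogen atom in the hydrogen member, a methoxymethyl group in the methoxymethyl member. On each side of each reaction it sits directly on C8, an atom whose bonds change. The methylene carbon of the methoxymethyl group is the atom attached to C8; its ether oxygen and its methyl end lie further off.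

Lower means further towards the negative; at 1.0 kcal/mol or less apart, two reaction energies are too close to call; one definition serves both members: right-hand side less left-hand side, taken between the reactant and the product, each at its lowest located minimum; the four reaction energies are electronic energies, computed for the gas phase; structures are not part of the comparison: reactants and products are those optimised at B3LYP-D3(BJ)/def2-SVP for both levels.

The hydrogen member has a reaction energy of 2.8 kcal/mol at M06-2X/def2-TZVP, the methoxymethyl member one of 0.4 kcal/mol; the methoxymethyl member's reaction energy is the lower of the two, by 2.4 kcal/mol.

Taken at ωB97M-V/def2-TZVP, the reaction energy is 2.7 kcal/mol in the hydrogen member's case and 0.7 kcal/mol in the methoxymethyl member's; the difference comes to 2.0 kcal/mol, and the lower value belongs to the methoxymethyl member.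

Run the methoxymethyl member's reaction forwards and the hydrogen member's backwards, on paper: the energy of that exchange is the methoxymethyl member's reaction energy less the hydrogen member's.

From M06-2X/def2-TZVP to ωB97M-V/def2-TZVP, -0.1 kcal/mol is the shift of the hydrogen member's reaction energy and +0.3 kcal/mol that of the methoxymethyl member's; the difference reads -2.4 kcal/mol at M06-2X/def2-TZVP and -2.0 kcal/mol at ωB97M-V/def2-TZVP and so changes by 0.4 kcal/mol.

Within the class (310 counted pairs from 234 reactions), 0.2 kcal/mol is the median size of a difference's change, 0.1 kcal/mol that of a reaction energy's shift; in eight pairs out of ten the change is 0.3 kcal/mol or less; ranking is possible at M06-2X/def2-TZVP for 93 pairs: at ωB97M-V/def2-TZVP the ranking comes out the same in 84, opposite in none, too close to call in 9; this pair is part of that count.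

If a further pair from the class is to be judged, the difference at M06-2X/def2-TZVP is kept as the estimate at ωB97M-V/def2-TZVP, with 0.3 kcal/mol either way covering eight cases out of ten; the ranking is kept in 84 of 93 ranked pairs; single reaction energies are shifted no more than differences in this class: 0.1 kcal/mol against 0.2 kcal/mol in the median; the 0.3 kcal/mol reflects how the differences scatter, not how accurate either level is.

In this pair the difference changes by 0.4 kcal/mol, outside the rule's 0.3 kcal/mol; at M06-2X/def2-TZVP as at ωB97M-V/def2-TZVP, the lower reaction energy belongs to the methoxymethyl member.

How often such an estimate holds was counted on some computed cases of the class; for further cases it may hold less often.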